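How does the sulfilimine `C[S@@](=NC(=O)c1ccoc1)C(C)(C)C` come apart, which bonds change, and how high is the barrier? The reaction as drawn is `C[S@@:2](=[N:5]C(=O)c1ccoc1)[C:4](C)(C)[CH3:3]>>C[S:2][NH:5]C(=O)c1ccoc1.C[C:4](C)=[CH2:3]`. Sulfur S2 carries a methyl group, a tert-butyl group through C4, and a double bond to N5. N5 bears an acyl group whose carbonyl carbon sits on a furan ring. C4 carries two further methyl groups beside C3, and C3 is a methyl carbon that holds H3. H3-N5 forms, while H3-C3 and C4-S2 break, C3-C4 rises to a double bond, and S2-N5 drops to a single bond. The products as drawn are an alkene from C3 and C4 and a sulfenamide in which S2 keeps its methyl group and N5 keeps the acyl group and gains H3. As drawn, from left to right, this step is a syn elimination of a sulfilimine over five centres, the nitrogen taking the beta hydrogen, giving an alkene and a sulfenamide.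

The forecaster reasoned that positive charge building at C4 would be well stabilized by the two methyl groups and the forming pi bond to C3. It reasoned that the C4-S2 cleavage would therefore run ahead of the proton transfer. The hydrogen would then move across to N5 once C3 had begun to flatten. The forecaster argued that the acyl group on N5 would lower the basicity of the nitrogen and raise the cost of that transfer moderately. The tertiary alkyl group should lower the barrier, and the forecaster judged its height from these effects. The forecaster expected a single transition state roughly midway between reactant and product. The path should run in one stage.

In the calculation, unless something else is named, an energy here is an electronic energy at B3LYP-D3(BJ)/def2-SVP in the gas phase and a barrier is counted from the minimum at the reactant end of the path. The charges are IAO charges and the bond orders are of Wiberg's kind, in the IAO basis. Along the path, the bonds to watch are H3-N5, H3-C3 and C4-S2, and once 1% of the stretch of the path in which the bonds change lies behind, the electronic energy at B3LYP-D3(BJ)/def2-SVP in the gas phase has come to 9.8 kcal/mol above the minimum at the reactant end of the path; H3-N5 measures 2.08 Å (bond order 0.04), H3-C3 measures 1.10 Å (0.91), C4-S2 measures 1.97 Å (0.81).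

Where does the transition state lie? The transition state comes at 64% of the stretch of the path in which the bonds change. As to its place between the two ends, the blind forecast that the transition state would be central holds: early or late is judged here by the bond orders: on average the three forming and breaking bonds have come 45% of their way at the transition state (early under 40%, late over 60%), which makes it central; the place on the way, in per cent of the stretch, is a second measure.

How high is the barrier? The calculation gives a 33.0 kcal/mol barrier in electronic energy above the minimum at the reactant end of the path at ωB97M-V/def2-TZVP//B3LYP-D3(BJ)/def2-SVP in the gas phase. Beside it stands a 20.8 kcal/mol barrier in electronic energy above the minimum at the reactant end of the path at B3LYP-D3(BJ)/def2-SVP in the gas phase. The blind forecast of 24.0 kcal/mol for the barrier in electronic energy above the minimum at the reactant end of the path at B3LYP-D3(BJ)/def2-SVP in the gas phase lies 3.2 kcal/mol over the calculated value.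

In what sequence do the two bonds at H3 change? Along the path H3-C3 and H3-N5 change together. And how do C4-S2 and H3-N5 stand at the transition state? At the transition state, C4-S2 is further along than H3-N5. The blind forecast that C4-S2 would change before H3-N5 along the path has the calculation leaning in its favour: C4-S2 is ahead at the transition state, though not by enough on every measure for a firm call. The forecast that the path would run in one stage holds: the path has a single stage.

Past the transition state, for H3-N5, H3-C3 and C4-S2, once 98% of the stretch of the path in which the bonds change lies behind, the electronic energy at B3LYP-D3(BJ)/def2-SVP in the gas phase has come to 0.5 kcal/mol below the minimum at the reactant end of the path; H3-N5 measures 1.03 Å (bond order 0.83), H3-C3 measures 1.94 Å (0.06), C4-S2 measures 2.80 Å (0.06). From the point at 98% of that stretch the energy has 9.8 kcal/mol yet to fall to the minimum at the product end of the path. The whole step has a reaction energy that comes to -10.3 kcal/mol in electronic energy between the minima at the two ends of the path at B3LYP-D3(BJ)/def2-SVP in the gas phase.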